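`CC/[CH:2]=[N+:1](/C)[O-:4].C[CH:9]=[CH2:6]>>CC[C@@H:2]1[N:1](C)[O:4][C@@H:9](C)[CH2:6]1`

`CC/[CH:2]=[N+:1](/C)[O-:4].CO[CH:9]=[CH2:6]>>CC[C@H:2]1[N:1](C)[O:4][C@H:9](OC)[CH2:6]1`

The two reactions drawn here belong to one class: read from left to right, each is a 1,3-dipolar cycloaddition of a nitrone to an alkene.

The methyl member and the methoxy member share one nitrone. C2 carries an ethyl group and a hydrogen and is double-bonded to N1. N1 carries a methyl group and the formal positive charge, and O4, bonded to N1, carries the formal negative charge. Both alkenes also share a frame: C6 is a terminal methylene, double-bonded to C9, and C9 carries one hydrogen and one further group.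

That further group is the one change. In the methyl member it is a methyl group, so the alkene is propene. In the methoxy member it is a methoxy group, attached through its oxygen, so the alkene is methyl vinyl ether. Either way, the group sits directly on a reacting atom.

The bond changes are the same in both reactions. Two new bonds form, C2-C6 and O4-C9, so the varied group stands on the carbon that gains the bond to O4. C2-N1 drops to a single bond, and so does C6-C9. Each product is an isoxazolidine, a saturated ring of five atoms running N1, O4, C9, C6, C2. It keeps the methyl group on N1 and the ethyl group on C2. C9 holds the varied group, and in the methoxy member this puts two oxygens on C9.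

The barriers are given in electronic energy, in the gas phase; either member's barrier starts from the separated molecules; one set of geometries, from B3LYP-D3(BJ)/def2-SVP, serves both levels; a gap is called only where it is larger than 1.0 kcal/mol. Each member's transition state is the endo one; the exo paths are not compared here.

For the methyl member the barrier at B3LYP-D3(BJ)/def2-SVP is 10.0 kcal/mol, for the methoxy member it is 7.9 kcal/mol; the gap is 2.1 kcal/mol, and the lower barrier is the methoxy member's.

At ωB97M-V/def2-TZVP the barrier is 15.3 kcal/mol for the methyl member and 14.0 kcal/mol for the methoxy member; the gap is 1.3 kcal/mol, and the lower barrier is the methoxy member's.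

Going from B3LYP-D3(BJ)/def2-SVP to ωB97M-V/def2-TZVP, the barrier of the methyl member moves by +5.3 kcal/mol, that of the methoxy member by +6.1 kcal/mol; the methoxy member's barrier less the methyl member's makes a gap of -2.1 kcal/mol before the change and of -1.3 kcal/mol after, a move of 0.8 kcal/mol.

Across 340 counted pairs of 432 reactions in this class, the same change of level moves a barrier by 5.3 kcal/mol in the median and a pair's gap by 0.6 kcal/mol, sizes without sign; eight of ten gaps move by 1.0 kcal/mol or less; 249 of the pairs have a gap that is called at B3LYP-D3(BJ)/def2-SVP: at ωB97M-V/def2-TZVP the order is kept in 214 of these, turned round in 1 and too close to call in 34; this pair is among those counted.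

Where a further pair of the class comes in, what the gap is at B3LYP-D3(BJ)/def2-SVP serves as the estimate at ωB97M-V/def2-TZVP, and eight of ten stay within 1.0 kcal/mol of that; a barrier by itself moves by 5.3 kcal/mol in the median, at least twice as far as a gap (0.6 kcal/mol); these numbers are on the change of level alone, not on how true either level is.

This pair's gap moves by 0.8 kcal/mol, within the allowance of 1.0 kcal/mol; the order of the two holds, with the methoxy member the lower at B3LYP-D3(BJ)/def2-SVP as at ωB97M-V/def2-TZVP.

How often such an estimate holds was counted on some computed cases of the class; for further cases it may hold less often.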